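The bonds that have to be made and broken are read off the labels of the reaction as drawn, `C=[CH:8]C.[H]/N=[CH:9]/[O:1]C>>C[OH:1].[H]/N=[CH:9]/[C:8](=C)C`. The steps of one class all share one pattern of changing bonds between the same elements; in this step a carbon-carbon bond forms, a hydrogen-oxygen bond forms, a carbon-hydrogen bond breaks and a carbon-oxygen bond breaks; the members are steps that start from two molecules, taken from a public data set and computed anew. Of a structure only the changing bonds, and which of them have an atom in common, decide on membership; 10 non-hydrogen atoms is the largest member's size. One starting molecule is propene, whose central carbon C8 carries H8, a methyl group and a double bond to a terminal methylene carbon. In the other, C9 carries one hydrogen, a double bond to a nitrogen that bears a hydrogen of its own, and a single bond to O1, and O1 carries a methyl group. C8-H8 breaks and O1-H8 forms, which moves H8 from C8 to O1; C9-O1 breaks and C9-C8 forms, which puts C8 on C9 in the place of O1. At the saddle point the reacting atoms C8, H8, O1 and C9 form a ring of four atoms. New in the products are methanol, in which O1 bears the former H8 and its methyl group, and the new bond C9-C8 in the second product, where C9 now bears C8, one hydrogen and the nitrogen, and C8 bears C9, a methyl group and the methylene carbon. Both barriers are electronic energies in the gas phase, counted from the separated molecules, on geometries from B3LYP-D3(BJ)/def2-SVP. This step's barrier is 78.6 kcal/mol at B3LYP-D3(BJ)/def2-SVP and 84.9 kcal/mol at ωB97M-V/def2-TZVP: it moves by +6.3 kcal/mol. The 72 steps of its class computed alike show +6.3 kcal/mol in the median for that change, eight of ten between +4.5 kcal/mol and +8.4 kcal/mol: this step lies inside that span. The barrier at ωB97M-V/def2-TZVP of a next step computed alike is estimated by its barrier at B3LYP-D3(BJ)/def2-SVP with the class's median added, give or take 2.1 kcal/mol: eight of ten or more of the counted steps lay inside. Left as it stands, this step's 78.6 kcal/mol at B3LYP-D3(BJ)/def2-SVP lies 6.3 kcal/mol from its barrier at ωB97M-V/def2-TZVP; once the median is added the distance is 0.0 kcal/mol (the sum: 84.9 kcal/mol): within the allowance. This step is itself among the 72 steps counted.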